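`O=C(c1ccc(-[c:7]2[n:9][s:1][c:3](=O)[o:6]2)o1)C(F)(F)F>>O=C(c1ccc([C:7]#[N+:9][S-:1])o1)C(F)(F)F.O=[C:3]=[O:6]`

`O=[c:3]1[o:6][c:7](-c2ccc(-c3cc(F)cc(F)c3)o2)[n:9][s:1]1>>O=[C:3]=[O:6].Fc1cc(F)cc(-c2ccc([C:7]#[N+:9][S-:1])o2)c1`

Each of the two reactions drawn here, read from left to right, is a loss of carbon dioxide from a 1,3,4-oxathiazol-2-one to a nitrile sulfide.

In both reactions the reacting part is the same five-membered heterocycle, joined through one of its ring carbons to a furan. Within that ring, S1 is bonded to the carbonyl carbon C3, C3 to the ring oxygen O6, and O6 to C7; C7 is doubly bonded to N9, and N9 closes the ring back to S1. The exocyclic oxygen stays on C3 throughout.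

The same two bonds break in the trifluoroacetyl member and the 3,5-difluorophenyl member: C7-O6 and S1-C3. In the same step C3-O6 rises to a double bond, and C7-N9 goes from a double bond as drawn to a triple bond as drawn.

The one change between the members lies at the opposite end of the furan. C7 stands on one of the two furan carbons flanking the furan oxygen, and the varied group stands on the other. In the trifluoroacetyl member that group is a ketone carbonyl bearing a trifluoromethyl group; in the 3,5-difluorophenyl member it is a benzene ring with fluorine on both positions meta to the furan. It sits on no reacting atom and next to none, across the furan from C7.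

Each reaction gives carbon dioxide, built from C3, O6 and the exocyclic oxygen, and a nitrile sulfide in which the furan, still bearing its group, carries C7, triple-bonded to a formally positive N9, with a formally negative S1 at the end of the chain.

The kind of energy and the medium stay the same throughout: electronic energy, in the gas phase; for either member a barrier is the height above the reactant at its lowest located minimum; the energies at both levels rest on the geometries optimised at B3LYP-D3(BJ)/def2-SVP; gaps of 1.0 kcal/mol or less are left uncalled.

The trifluoroacetyl member's barrier stands at 44.0 kcal/mol and the 3,5-difluorophenyl member's at 42.8 kcal/mol at M06-2X/def2-TZVP; the 3,5-difluorophenyl member's is the lower by 1.2 kcal/mol.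

The trifluoroacetyl member comes to a barrier of 45.3 kcal/mol at ωB97M-V/def2-TZVP, the 3,5-difluorophenyl member to one of 43.9 kcal/mol, a gap of 1.4 kcal/mol with the 3,5-difluorophenyl member as the lower.

The trifluoroacetyl member's barrier moves by +1.3 kcal/mol from M06-2X/def2-TZVP to ωB97M-V/def2-TZVP, the 3,5-difluorophenyl member's by +1.1 kcal/mol: the gap (the 3,5-difluorophenyl member's barrier less the trifluoroacetyl member's) goes from -1.2 kcal/mol to -1.4 kcal/mol and so moves by 0.2 kcal/mol.

For the 189 pairs counted in this class, which 157 reactions make up, the median size of a barrier's move is 1.1 kcal/mol, that of a gap's move 0.1 kcal/mol; 0.3 kcal/mol or less is the move of eight gaps in ten; where the gap is called at M06-2X/def2-TZVP, in 97 pairs, the order holds at ωB97M-V/def2-TZVP in 96, turns in none and is too close to call in 1; the count takes in this pair too.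

If a further pair of this class is in question, the gap at ωB97M-V/def2-TZVP is usually found within 0.3 kcal/mol of the gap at M06-2X/def2-TZVP; a single barrier is another matter: its median move, 1.1 kcal/mol, is at least twice the gap's, 0.1 kcal/mol; none of these numbers says how accurate either level is.

For this pair the gap's move is 0.2 kcal/mol: within the 0.3 kcal/mol that covers eight cases of ten; the order of the two holds, with the 3,5-difluorophenyl member the lower at M06-2X/def2-TZVP as at ωB97M-V/def2-TZVP.

How often such an estimate holds was counted on some computed cases of the class; for further cases it may hold less often.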